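For the step `[BH3-:5][NH3+:4].Clc1ccccc1[C:3](C1CC1)=[O:1]>>[BH2:5][NH2:4].Clc1ccccc1[C@@H:3](C1CC1)[OH:1]`, which bonds change, and what barrier do the calculations give it?

The bonds to be made are H4-O1 and H5-C3, and the bonds to be broken are H4-N4 and B5-H5. The step drawn here, read from left to right, is a transfer of two hydrogens from an amine borane to a carbonyl group.

The amine borane is ammonia borane, `[BH3-:5][NH3+:4]`. B5 carries three hydrogens and a formal negative charge, N4 carries three hydrogens and a formal positive charge, and a single bond joins B5 to N4. H5 is one of the three hydrogens on B5, and H4 is one of the three on N4. The carbonyl partner is a ketone, `[O:1]=[C:3](c1ccccc1Cl)C1CC1`. Its carbonyl group is C3 double-bonded to O1, and C3 also carries two carbon substituents, a cyclopropyl group and an ortho-chlorophenyl group. The cyclopropyl group is a three-membered carbon ring. The aryl group is a six-membered benzene ring with its chlorine on the ring carbon next to the point of attachment.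

In this one step, H5 passes from B5 to C3 and H4 passes from N4 to O1, and C3-O1 drops to a single bond. One product is the neutral aminoborane `[BH2:5][NH2:4]`: B5 and N4 each keep two hydrogens and carry no formal charge. The other is the secondary alcohol `[OH:1][C@@H:3](c1ccccc1Cl)C1CC1`, in which O1 is now a hydroxyl oxygen bearing the former H4, and C3 is a stereocentre bearing the former H5, drawn as one enantiomer.

Both barriers are electronic energies in the gas phase, counted from the complex of the two partners, on geometries from B3LYP-D3(BJ)/def2-SVP. The two molecules first bind to a complex that lies 12.7 kcal/mol below them at B3LYP-D3(BJ)/def2-SVP; from the separated molecules the saddle point stands at 0.2 kcal/mol: the barriers here count from the complex, where the climb starts. Keep basis-set superposition in mind: with a double-zeta basis, partners that sit close use each other's basis functions, so the complex and the saddle point both come out a few kcal/mol too low relative to the separated molecules. At B3LYP-D3(BJ)/def2-SVP this step's barrier is 12.9 kcal/mol, at ωB97M-V/def2-TZVP 16.7 kcal/mol: a move by +3.8 kcal/mol. The 155 steps of its class computed alike show +3.4 kcal/mol in the median for that change, eight of ten between +2.4 kcal/mol and +4.3 kcal/mol: this step lies inside that span. What to allow for on a next step of this class computed alike: 1.0 kcal/mol around the barrier at B3LYP-D3(BJ)/def2-SVP with the class's median added, as in eight of ten or more of these steps. For this step the sum is 16.3 kcal/mol and the barrier at ωB97M-V/def2-TZVP 16.7 kcal/mol: 0.4 kcal/mol apart, within the allowance; with nothing added the two barriers lie 3.8 kcal/mol apart; this step is itself among the 155 steps counted.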